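Two bonds have to be made in `Fc1ccc([N:1]=[N+:2]=[N-:9])cc1.C[C:4](C)=[CH:5]CC#N>>C[C:4]1(C)[N:1](c2ccc(F)cc2)[N:2]=[N:9][C@H:5]1CC#N`: N1-C4 and N9-C5. Nothing as drawn has to break outright. C4-C5 drops to a single bond, and N1-N2 drops to a single bond as well. N1, the nitrogen that carries the fluorophenyl ring, goes to C4, the carbon with two methyl groups. The terminal nitrogen N9 goes to C5, which bears one hydrogen and the chain with the cyano group. The atoms N1, N2, N9, C5 and C4 make up a five-membered ring in the product.

As drawn, from left to right, this step is a 1,3-dipolar cycloaddition of an azide to an alkene.

The saddle point of this step and the minima on both sides were optimised at B3LYP-D3(BJ)/def2-SVP in the gas phase. Every other level here is a single point on those geometries. Two questions stand open. How high is the barrier at each level? And how far does each of the other levels stand from the level of the geometry?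

Turning to the energies, unless something else is named, an energy here is an electronic energy at B3LYP-D3(BJ)/def2-SVP in the gas phase and a barrier is counted from the separated molecules. The reference for the comparison is a barrier that comes to 13.2 kcal/mol in electronic energy above the separated molecules at B3LYP-D3(BJ)/def2-SVP in the gas phase. The next level keeps the basis set of the geometry's level, and on the same geometries it gives a barrier that comes to 24.1 kcal/mol in electronic energy above the separated molecules at B3LYP/def2-SVP//B3LYP-D3(BJ)/def2-SVP in the gas phase. A change of both functional and basis set brings us to a barrier that comes to 22.7 kcal/mol in electronic energy above the separated molecules at M06-2X/def2-TZVP//B3LYP-D3(BJ)/def2-SVP in the gas phase. The remaining level, on those geometries, offers a barrier that comes to 18.6 kcal/mol in electronic energy above the separated molecules at ωB97X-D/6-311+G(d,p)//B3LYP-D3(BJ)/def2-SVP in the gas phase.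

What lies between the two ends of the step, the separate reactants and the product? The reference this time is a reaction energy of -27.6 kcal/mol in electronic energy between the separate, relaxed molecules of the two sides at B3LYP-D3(BJ)/def2-SVP in the gas phase. In the order of levels used for the barriers, the first of the other levels gives a reaction energy of -16.6 kcal/mol in electronic energy between the separate, relaxed molecules of the two sides at B3LYP/def2-SVP//B3LYP-D3(BJ)/def2-SVP in the gas phase. The second offers a reaction energy of -27.9 kcal/mol in electronic energy between the separate, relaxed molecules of the two sides at M06-2X/def2-TZVP//B3LYP-D3(BJ)/def2-SVP in the gas phase. The third comes to a reaction energy of -32.9 kcal/mol in electronic energy between the separate, relaxed molecules of the two sides at ωB97X-D/6-311+G(d,p)//B3LYP-D3(BJ)/def2-SVP in the gas phase.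

That leaves the second question, how far each barrier stands from the one at the level of the geometry. Taking the levels in the same order, from B3LYP-D3(BJ)/def2-SVP to B3LYP/def2-SVP//B3LYP-D3(BJ)/def2-SVP the barrier, counted from the separated molecules, rises by 10.9 kcal/mol; both barriers are in electronic energy in the gas phase. Next in that order, from B3LYP-D3(BJ)/def2-SVP to M06-2X/def2-TZVP//B3LYP-D3(BJ)/def2-SVP the barrier, counted from the separated molecules, rises by 9.5 kcal/mol; both barriers are in electronic energy in the gas phase. For the remaining level, from B3LYP-D3(BJ)/def2-SVP to ωB97X-D/6-311+G(d,p)//B3LYP-D3(BJ)/def2-SVP the barrier, counted from the separated molecules, rises by 5.4 kcal/mol; both barriers are in electronic energy in the gas phase.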